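`C1CC1[C:2](C1CC1)=[S+:3][O-:1].FC(F)(F)[C:7]#[CH:5]`

Bonds C2-C5 and O1-C7 have to be made in `C1CC1[C:2](C1CC1)=[S+:3][O-:1].FC(F)(F)[C:7]#[CH:5]>>FC(F)(F)[C:7]1=[CH:5][C:2](C2CC2)(C2CC2)[S:3][O:1]1`.

The step drawn here, read from left to right, is a 1,3-dipolar cycloaddition of a sulfine (a thiocarbonyl oxide) to an alkyne.

What does the left side hold? The sulfine `[O-:1][S+:3]=[C:2](C1CC1)C1CC1` is a chain of three atoms, with O1 singly bonded to S3 and S3 doubly bonded to C2. O1 carries the formal negative charge and S3 the formal positive charge. C2 bears two cyclopropyl groups.

What does its partner bring? The alkyne `[CH:5]#[C:7]C(F)(F)F` has a triple bond between C5 and C7. C5 is the terminal carbon and carries a hydrogen, while C7 carries the trifluoromethyl group.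

Which end meets which? The new C2-C5 bond ties the carbon end of the sulfine to the alkyne carbon with the hydrogen. The new O1-C7 bond ties the oxygen end of the sulfine to the alkyne carbon with the trifluoromethyl group.

What is given up? No bond is drawn as breaking outright. C2-S3 drops to a single bond, and C5-C7 drops to a double bond.

What stands on the right side? The product `FC(F)(F)[C:7]1=[CH:5][C:2](C2CC2)(C2CC2)[S:3][O:1]1` is a neutral molecule with a five-membered ring, running O1, S3, C2, C5, C7 and back to O1. Neither O1 nor S3 carries a formal charge in it. S3 has two single bonds, one to O1 and one to C2. C2 has four single bonds, to S3, to C5 and to the two cyclopropyl groups. C7 is bonded to O1 and to the trifluoromethyl group, and it has its double bond to C5.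

One set of geometries, optimised at B3LYP-D3(BJ)/def2-SVP, serves both levels; each reaction energy is taken between the separate, relaxed molecules of the two sides; the comparison is of electronic energies in the gas phase.

The reaction energy of this step is -62.3 kcal/mol at B3LYP-D3(BJ)/def2-SVP, -43.6 kcal/mol at B3LYP-D3(BJ)/def2-TZVP, a shift of +18.7 kcal/mol.

For this class (679 counted steps), the shift has a median of +19.0 kcal/mol, eight of ten from +17.7 kcal/mol to +20.7 kcal/mol; among those counted, this step lies inside that span.

On a further step of the class, the reaction energy at B3LYP-D3(BJ)/def2-TZVP is estimated as the one at B3LYP-D3(BJ)/def2-SVP plus 19.0 kcal/mol, allowing 1.7 kcal/mol, that span's farthest reach from its median; that margin is on the change of level alone.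

This step by the rule: -62.3 kcal/mol plus 19.0 kcal/mol comes to -43.3 kcal/mol, against -43.6 kcal/mol at B3LYP-D3(BJ)/def2-TZVP, a gap of 0.3 kcal/mol, inside the margin.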